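Note to self on this step, `O=C1CC[N+:2](=[CH2:6])[N-:5]1.C[C:4](C1CC1)=[CH2:8]>>C[C@@:4]1(C2CC2)[CH2:6][N:2]2CCC(=O)[N:5]2[CH2:8]1`: C6-C4 forms, N5-C8 forms, C6-N2 drops to a single bond, C4-C8 drops to a single bond.

The step drawn here, read from left to right, is a 1,3-dipolar cycloaddition of an azomethine imine to an alkene.

Left-hand molecule, `[CH2:6]=[N+:2]1CCC(=O)[N-:5]1`: a five-membered ring made of a carbonyl carbon, two methylene carbons and two nitrogens. N2 carries the formal positive charge and the double bond to the exocyclic methylene carbon C6. N5, its neighbour in the ring, carries the formal negative charge and is bonded to the carbonyl carbon. Alkene partner, `[CH2:8]=[C:4](C)C1CC1`: C8 is the terminal methylene carbon, and C4 bears a methyl group and a cyclopropyl ring.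

New in the product, `C[C@@:4]1(C2CC2)[CH2:6][N:2]2CCC(=O)[N:5]2[CH2:8]1`: a second five-membered ring, made of C4, C6, N2, N5 and C8, which shares the nitrogen-nitrogen bond with the original ring. The formal charges are gone, and both nitrogens are neutral. N5 now bears C8 beside the carbonyl carbon. C4 is now a quaternary stereocentre carrying the methyl group, the cyclopropyl ring, C6 and C8.

Geometries from B3LYP-D3(BJ)/def2-SVP; on them electronic energies in the gas phase, barriers from the separated molecules.

8.0 kcal/mol at B3LYP-D3(BJ)/def2-SVP, 13.0 kcal/mol at B3LYP-D3(BJ)/def2-TZVP: this step's barrier moves by +5.0 kcal/mol between the two.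

That move has a median of +4.9 kcal/mol in its class (339 steps computed alike) and runs from +3.8 kcal/mol to +6.1 kcal/mol in eight of ten: this step lies inside that span.

Take what B3LYP-D3(BJ)/def2-SVP gives for the barrier of a next step computed alike, add the class's median, and the result estimates the B3LYP-D3(BJ)/def2-TZVP barrier within an allowance of 1.2 kcal/mol: eight of ten or more of the steps counted came within the allowance.

This step's own barriers, 8.0 kcal/mol at B3LYP-D3(BJ)/def2-SVP and 13.0 kcal/mol at B3LYP-D3(BJ)/def2-TZVP, differ by 5.0 kcal/mol; the sum with the median, 12.9 kcal/mol, is 0.1 kcal/mol off, within the allowance.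

This step belongs to the 339 steps counted.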